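The structures of `FC(F)(F)[C:1]#[CH:9].C1CO[BH:8]O1>>FC(F)(F)/[CH:1]=[CH:9]/[B:8]1OCCO1` place a trifluoromethyl group on the alkyne carbon C1 and one hydrogen on the terminal alkyne carbon C9, while B8 carries H8 and two ring oxygens. As drawn, from left to right, this step is a hydroboration of an alkyne by a free monomeric borane, boron and hydrogen adding to one side over four centres. The alkyne `[CH:9]#[C:1]C(F)(F)F` has C1 and C9 joined by a triple bond. The borane `[BH:8]1OCCO1` is a five-membered ring of B8, two oxygens and two methylene carbons; each oxygen is bonded to B8 and to one methylene carbon, and H8 is the one atom on B8 outside the ring. Between the two sides of the drawing, C9-B8 forms, C1-H8 forms and B8-H8 breaks. In the product `FC(F)(F)/[CH:1]=[CH:9]/[B:8]1OCCO1`, C9-C1 is a double bond, C9 bears the boron ring and its own hydrogen, and C1 bears the former H8 and the trifluoromethyl group, with the trifluoromethyl group and the boron ring drawn trans to each other. Electronic energies in the gas phase, barriers from the separated molecules; both levels on geometries from B3LYP-D3(BJ)/def2-SVP. This step's barrier is 33.7 kcal/mol at B3LYP-D3(BJ)/def2-SVP and 36.3 kcal/mol at ωB97M-V/def2-TZVP: it moves by +2.6 kcal/mol. Over 67 steps of the class, computed alike, that change has a median of +1.5 kcal/mol; its middle eight tenths run from +1.0 kcal/mol to +2.9 kcal/mol: this step lies inside that span. Take the barrier at B3LYP-D3(BJ)/def2-SVP of a next step computed alike and add the median of its class; the barrier at ωB97M-V/def2-TZVP should lie within 1.4 kcal/mol of that: in the class itself that held for eight of ten or more of the steps. Left as it stands, this step's 33.7 kcal/mol at B3LYP-D3(BJ)/def2-SVP lies 2.6 kcal/mol from its barrier at ωB97M-V/def2-TZVP; adding the median gives 35.2 kcal/mol and leaves 1.1 kcal/mol: within the allowance. This step does not belong to the 67 steps counted.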